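Notes to self, the step as drawn: `Cc1c(C(=O)Nc2ccc(Oc3ncnc4[nH]cc(-c5ccccc5)c34)c(F)c2)c(=O)c2cc([C:3](C)=[CH2:8])ccc2n1C.C[C:1](C)C>>Cc1c(C(=O)Nc2ccc(Oc3ncnc4[nH]cc(-c5ccccc5)c34)c(F)c2)c(=O)c2cc([C:3](C)[CH2:8][C:1](C)(C)C)ccc2n1C`

Look at the reacting atoms. C8 is the methylene end of the side-chain double bond: it carries two hydrogens and is otherwise bonded only to C3. C3 carries a methyl group and is bonded directly to a ring carbon of the fused two-ring core. The amide and everything behind it stand on another carbon of that core, several bonds from C3. C1 is the radical carbon of the tert-butyl radical and carries three methyl groups.

Now the bonds. C8-C1 forms, C8-C3 becomes a single bond, and no bond breaks. In the product, C3 is the radical carbon, bonded to its methyl group, the ring and C8.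

As drawn, the step is an attack of a carbon radical on the unsubstituted end of a vinyl arene.

What does the transition state look like? How close are C8 and C1 there, and how far has C8-C3 stretched from its length in the substrate? The calculation returns a C8-C1 separation of 2.34 Å at the transition state, alongside C8-C3 measuring 1.35 Å at the saddle point. Beside these stand C8-C3 measuring 1.33 Å at the reactant end and C8-C3 measuring 1.50 Å in the path's last minimum. The new bond shows C8-C1 at 1.55 Å at the end of the path.

Open for me: what does it cost to bring C1 onto C8, and how much does the step give back? For the energies, the zero is the two partners' complex, in gas-phase electronic energy. The neural network potential OrbMol v2 produced energies and coordinates. The addition of C1 to C8 faces a 7.4 kcal/mol barrier. The step closes with a reaction energy of -25.6 kcal/mol from start to end of the path. One conformer and arrangement of the partners was followed, and a lower one may exist. The potential imitates ωB97M-V/def2-TZVPD.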